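`[H]/N=[CH:7]/[CH2:5]/[C:9](N)=[N:4]/N`

Look first at what hangs on the reacting atoms. C7 carries one hydrogen and a doubly bonded imine nitrogen, and it is joined to the methylene carbon C5. C5 is joined to C9, which carries an amino group and a double bond to N4. N4 carries an amino group of its own. Here is the step as drawn: `[H]/N=[CH:7]/[CH2:5]/[C:9](N)=[N:4]/N>>[H]/N=[CH:7]/[N:4](N)[C:9](N)=[CH2:5]`.

What do you read off the two sides? C7-N4 forms and C5-C7 breaks. C5-C9 rises to a double bond, and C9-N4 drops to a single bond. So C7, with its imine nitrogen, moves from one end of the chain C5, C9, N4 to the other end. N4 ends up bonded to three groups: its amino group, C7 and C9. C5 ends up as a methylene end doubly bonded to C9. The amino group on C9 and the imine double bond on C7 are drawn on both sides, and neither side holds a ring.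

Suppose you have only this drawing and no calculation. What should you expect? The forecaster reasoned that a shift of this kind across so short a unit would be electronically disfavoured. The forecaster pictured C5, C9, N4 and C7 in a cycle of four and expected poor overlap for making and breaking bonds at once. The forecaster argued that the barrier should depend on the cleavage of the carbon-carbon bond. The forecaster reasoned that C5-C7 would be the stiffer partner and that C7-N4 could form only once C7 had lifted away. It expected C5-C7 to change before C7-N4. It thought the transition state should be central, since the two ends should lie close in energy. It expected a single saddle and no hidden intermediate on a path of one stage.

Now open the calculation and walk along the path. Unless something else is named, an energy here is an electronic energy at B3LYP-D3(BJ)/def2-SVP in the gas phase, and a barrier is counted from the minimum at the reactant end of the path. The bond orders are of Wiberg's kind, in the IAO basis.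

Which distances should you watch? The two at C7, the atom shared by the bond that forms and the bond that breaks. Take C7 and its two partners: at 25% of the stretch of the path in which the bonds change the electronic energy at B3LYP-D3(BJ)/def2-SVP in the gas phase is 40.5 kcal/mol above the minimum at the reactant end of the path, with C7-N4 at 1.91 Å (bond order 0.32), C5-C7 at 1.57 Å (0.95).

Keep walking toward the top. Where is it? The transition state comes at 48% of the stretch of the path in which the bonds change. As for its character, the blind forecast that the transition state would be central holds: judged by how far the bond changes have come, the transition state is central.

And its height? The calculation finds a barrier in electronic energy above the minimum at the reactant end of the path at B3LYP-D3(BJ)/def2-SVP in the gas phase that comes to 50.9 kcal/mol. Beside that number stands a barrier in electronic energy above the minimum at the reactant end of the path at ωB97M-V/def2-TZVP//B3LYP-D3(BJ)/def2-SVP in the gas phase that comes to 51.4 kcal/mol. The blind forecast of 46.0 kcal/mol for the barrier in electronic energy above the minimum at the reactant end of the path at B3LYP-D3(BJ)/def2-SVP in the gas phase came out 4.9 kcal/mol too low.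

Do the two bonds at C7 change together or one after the other? Compare where each one passes its midpoint. C7-N4 is half changed at 38% of the stretch of the path in which the bonds change, and C5-C7 is half changed at 56% of that stretch. C7-N4 is further along than C5-C7 at the transition state. Turning to the sequence, the blind forecast that C5-C7 would change before C7-N4 along the path does not hold: along the path C7-N4 changes before C5-C7.

How many stages does the path have? The forecast that the path would run in one stage holds: the path has a single stage.

Now go beyond the saddle and look at the same two distances again: at 76% of the stretch of the path in which the bonds change the electronic energy at B3LYP-D3(BJ)/def2-SVP in the gas phase is 28.2 kcal/mol above the minimum at the reactant end of the path, with C7-N4 at 1.43 Å (bond order 0.98), C5-C7 at 2.37 Å (0.10). The point at 76% of that stretch is not the path's end: its energy stands 27.2 kcal/mol above the minimum at the product end of the path. The calculation gives a reaction energy of 1.0 kcal/mol in electronic energy between the minima at the two ends of the path at B3LYP-D3(BJ)/def2-SVP in the gas phase.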